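The question is which bonds change in `Cn1cc(Cl)[n:5][c:8]1[N:4]=[N+:7]=[N-:2]>>Cn1cc(Cl)[n:5]2[c:8]1[n:4][n:7][n:2]2` and how high the barrier to that change is. One bond has to be made, N5-N2, and as drawn none has to be broken. N5 is the ring nitrogen attached to C8, and N2 is the terminal nitrogen of the azide group, which is joined to C8 through N4. In the reactant, N4 is bonded to C8 and N7, N7 is bonded to N4 and N2, and N2 is bonded to N7 alone. N5 is bonded to C8 and to the carbon that bears the chlorine; in the product it has a third bond, to N2. Joining N2 to N5 closes a new ring through N7, N4 and C8. In the product as drawn, that ring has five members, four nitrogens and one carbon, and it shares an edge with the imidazole ring, itself a ring of five.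

The other changes are changes of bond order. As drawn, C8-N4 gains double-bond character, and N5-C8 and N4-N7 each drop to a single bond. N7-N2 also counts among the changing bonds, by the computed bond orders, which the drawings need not show. As drawn, the azide group bears a formal positive charge on N7 and a formal negative charge on N2, and the product bears no formal charges. The methyl group stands on the ring nitrogen attached to C8, the chlorine stands on the ring carbon attached to N5, and the bonds to both stay as drawn. Reactant and product are isomers, and the step involves one molecule alone, with every listed change among the atoms N5, C8, N4, N7 and N2.

No structure was relaxed in a solvent: each number there rests on single points at the gas-phase geometries and is set against the gas phase; energies are electronic, at B3LYP-D3(BJ)/def2-SVP, the barrier counted from the minimum at the reactant end of the path; 0.5 kcal/mol or less counts as about the same. The transition state in question is the one on the path that joins N2 to N5. The calculation gives this ring closure a barrier of 27.7 kcal/mol in the gas phase. The conductor-like model lowers the barrier by 0.3 kcal/mol in acetonitrile and lowers it by 0.1 kcal/mol in toluene: both count as about the same as in the gas phase. SMD lowers the barrier by 1.2 kcal/mol in acetonitrile and lowers it by 0.9 kcal/mol in toluene. Between the conductor-like model and SMD the barrier differs most for acetonitrile: by 0.9 kcal/mol, SMD's being the lower. The charges are IAO charges. The labelled atoms are the ring nitrogen N5, the ring carbon C8 and the azide nitrogens N4, N7 and N2, and the bonds that change at them are N5-N2, which forms, and C8-N4, N4-N7, N7-N2 and N5-C8, which change in order. At the transition state the labelled atoms bear 0.40 e less charge, signs aside, than at the reactant end of the path. Take 100 steps computed alike whose labelled atoms bear over 0.10 e less charge, signs aside, at the transition state: acetonitrile in the conductor-like model lowers the barrier in 31 of them, leaves it about the same in 36 and raises it in 33; this step is among the 36 with about the same barrier; in SMD acetonitrile lowers this step's barrier.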